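`O=C(CS(=O)(=O)[N:2]1[CH2:1][CH2:3][CH:4]([c:6]2ccc(Oc3ccccc3)cc2)[CH2:5][CH2:7]1)NO`

The ring C1-C3-C4-C5-C7-N2 is the part that moves in `O=C(CS(=O)(=O)[N:2]1[CH2:1][CH2:3][CH:4]([c:6]2ccc(Oc3ccccc3)cc2)[CH2:5][CH2:7]1)NO`. The motion is a piperidine ring moving out of its chair. The ring is saturated and closes through the bond N2-C1, and the motion runs through torsions about its ring bonds. The structures and energies were obtained with the neural network potential OrbMol v2. C1, C3, C5 and C7 are methylene carbons without substituents, and C4 is a methine carbon. N2 and C4 lie opposite each other across the ring, and they hold the two substituents at its far ends. On C4 sits the aromatic carbon C6, which belongs to a benzene ring; at the para position of that ring, an oxygen bridge leads to another benzene ring. On N2 sits a sulfonyl group, whose sulfur leads through a methylene carbon to a hydroxamic acid group. The drawing leaves the three-dimensional shape open. Which chair does the path leave, and where does the aryl group on C4 point in it? What shape does the ring reach at the end of the step? How strongly is the ring puckered along the way, and does the geometry at the sulfonyl-bearing nitrogen change? The chair is the one in which C6 on C4 is axial. The path starts from this chair, which need not be the lower one. The ring sets out as a chair and finishes as a twist-boat. At the saddle point the total pucker of the ring comes to 0.56 Å; it is 0.55 Å in the chair and 0.76 Å in the twist-boat. The angle sum at N2 reads 360° at the saddle, against about 360° in the chair and about 360° in the twist-boat. The scale is gas-phase electronic energy, from the starting minimum. Between the two shapes the ring crosses a saddle point 6.1 kcal/mol above the start. A single starting conformer stands behind the barrier. The step ends 2.1 kcal/mol above its start, and the twist-boat faces a return barrier of 4.0 kcal/mol. The potential was built to copy ωB97M-V in def2-TZVPD. The path described here joins this chair to this twist-boat through one saddle point. Other ways out of this chair, and the other chair, were not computed.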